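`[Rh+2:6]<-1<-2<-3<-4([O:2]C(=[O:1])C(C)(C)C)(<-[n:5]5c(nnc(c5-c5cccc[cH:3]5)-c5ccccc5)CCc5cccnc5)<-[c]5(C)[c]1(C)[c-]4(C)[c]2(C)[c]35C`

Both sides of this step keep N5 of the triazine on Rh6, keep O2 on Rh6, and keep the methyl-studded carbon ring on the metal, while the phenyl group and the pyridyl-ethyl arm on the triazine just ride along. Here it is: `[Rh+2:6]<-1<-2<-3<-4([O:2]C(=[O:1])C(C)(C)C)(<-[n:5]5c(nnc(c5-c5cccc[cH:3]5)-c5ccccc5)CCc5cccnc5)<-[c]5(C)[c]1(C)[c-]4(C)[c]2(C)[c]35C>>[Rh+2:6]<-1<-2<-3<-45(<-[O:2]=C([OH:1])C(C)(C)C)(<-[c-]6(C)[c]4([c]1(C)[c]2([c]36C)C)C)<-[n:5]1c(nnc(c1-c1[c:3]5cccc1)-c1ccccc1)CCc1cccnc1`

The drawing shows a metalation of an aromatic carbon by rhodium, with the proton passed to a bound carboxylate. In the drawing Rh6-C3 and H3-O1 form while C3-H3 breaks. Both energies and geometries stem from a neural network potential named OrbMol v2. Arrows mark atoms through which ligands lend electrons to the metal, and arrows from neighbouring carbons stand together for one side-on hold. The ligands on Rh6 at the start include pentamethylcyclopentadienyl and pivalate. O2 is the pivalate atom on the metal, and O1 hangs free. C3 belongs to the aryl group on the triazine carbon next to N5, and it carries H3. At the start C3 is within reach of Rh6, a contact that is not drawn. At the end, Rh6, N5, C3 and the atoms between them close a new metallacycle, O2 sits on the metal as the carbonyl oxygen of pivalic acid, and O1 carries the former H3. Bookkeeping: the complex bears one positive charge, with no counterion. Opening the carboxylate chelate comes before this step and is not in the barrier.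

The blind forecast had the structures, the kind of step and a remark on the starting form, and no number. It read the methylated ring as an electron-rich spectator and the pivalate, held through O2 alone, as a strong base at O1, with the tert-butyl group helping a little. The forecaster reasoned that the existing contact between C3 and the metal meant much of the reorganisation had been paid already, leaving mainly a proton transfer from C3 to O1 and a modest climb. The cationic metal made H3 acidic, which helped, while the crowded triazine with its neighbouring phenyl, and a metallacycle that had to become almost planar, added some strain back. For the end, a strong metal-aryl bond in a chelate ring and pivalic acid held through O2 looked roughly balanced against the lost carboxylate bond, tilted slightly downhill by chelation. At the saddle point the forecaster pictured the bond from the metal to C3 almost formed, the metal engaging carbon early, and C3-H3 clearly stretched, with the proton about midway to O1 and a touch nearer carbon.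

Now for what the calculation found, geometry first. At the saddle point Rh6-C3 stands at 2.23 Å; it is 2.62 Å in the first minimum and 2.03 Å in the second minimum. The guess for Rh6-C3 at the saddle point, 2.20 Å, came out 0.03 Å too short. In the first minimum C3-H3 is 1.09 Å, at the saddle point 1.34 Å, and the guess of 1.35 Å for C3-H3 at the transition state was 0.01 Å too long. Then the proton lands on O1. H3-O1 moves from 1.31 Å at the saddle to 0.98 Å in the second minimum. At the saddle point the angle C3-H3-O1 comes to 167°, and the angle O2-Rh6-C3 measures 99° in the transition state. The other atoms on the metal get a look too. Rh6-O2 reads 2.10 Å at the saddle, against 2.04 Å in the first minimum and 2.16 Å in the second minimum. Rh6-N5 goes from 2.14 Å through 2.14 Å at the saddle to 2.11 Å, and the angle N5-Rh6-C3 moves from 76° in the transition state to 78° in the second minimum.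

Energies next. OrbMol v2 approximates ωB97M-V/def2-TZVPD, and a small network trained at that level on similar steps corrected its electronic energies. Zero-point energy is not part of the electronic energies, and a hydrogen moves in this step. Counting starts at the starting minimum, in gas-phase electronic energy. The step costs an 8.2 kcal/mol barrier. A single starting conformer underlies the barrier. The guess of 10.0 kcal/mol for the barrier ended up 1.8 kcal/mol too high. The second minimum sits 6.3 kcal/mol below the first. The profile also holds a return barrier of 14.5 kcal/mol. For end minus start the forecast stood at -3.0 kcal/mol, 3.3 kcal/mol too high.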